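`Cl[C:1](/[CH:5]=[CH:9]\[CH:2]=[CH2:8])=[CH2:3]>>Cl[C:1]1=[CH:5][CH:9]=[CH:2][CH2:8][CH2:3]1`

`FC(F)(F)[C:1](/[CH:5]=[CH:9]\[CH:2]=[CH2:8])=[CH2:3]>>FC(F)(F)[C:1]1=[CH:5][CH:9]=[CH:2][CH2:8][CH2:3]1`

Each of the two reactions drawn here, read from left to right, is a 6 pi electrocyclic ring closure.

The carbon skeleton and the bond changes are common to the chloro member and the trifluoromethyl member. Each reactant is an open chain of six carbons, running C3, C1, C5, C9, C2, C8, with three double bonds: C1-C3, C5-C9 and C2-C8. C5-C9 is drawn cis, with C1 and C2 on one side of it. C3 and C8 are the methylene ends of the chain. In each reaction one new single bond, C8-C3, forms between these ends, and a ring of six carbons closes; no bond breaks as drawn. The other drawn changes are changes of order. C1-C3 drops to a single bond, C5-C9 drops to a single bond and C2-C8 drops to a single bond, while C1-C5 rises to a double bond and C2-C9 rises to a double bond. The one group that differs stands on C1: a chlorine atom in the chloro member, a trifluoromethyl group in the trifluoromethyl member. C1 is no partner in the new bond; it is the direct neighbour of C3, one of the two atoms that the new bond joins. Each product is a cyclohexadiene ring that keeps its group on C1, with C3 and C8 as adjacent methylene carbons.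

The energies at both levels rest on the geometries optimised at B3LYP-D3(BJ)/def2-SVP; the zero of both barriers is the reactant at its lowest located minimum; two barriers that lie 1.0 kcal/mol or less apart count as too close to call; the numbers compared are electronic energies in the gas phase.

At B3LYP-D3(BJ)/def2-SVP the calculation gives 25.5 kcal/mol for the chloro member and 24.0 kcal/mol for the trifluoromethyl member; the trifluoromethyl member's is the lower by 1.5 kcal/mol.

At ωB97M-V/def2-TZVP, the chloro member has a barrier of 26.9 kcal/mol and the trifluoromethyl member one of 25.5 kcal/mol: the trifluoromethyl member has the lower barrier, by 1.4 kcal/mol.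

Between B3LYP-D3(BJ)/def2-SVP and ωB97M-V/def2-TZVP the two barriers move by +1.4 kcal/mol (the chloro member) and +1.5 kcal/mol (the trifluoromethyl member); the trifluoromethyl member's barrier less the chloro member's makes a gap of -1.5 kcal/mol before the change and of -1.4 kcal/mol after, a move of 0.1 kcal/mol.

For the 108 pairs counted in this class, which 88 reactions make up, 2.4 kcal/mol is the median size of a barrier's move and 0.7 kcal/mol that of a gap's; eight of ten gaps move by 1.4 kcal/mol or less; the order that is called at B3LYP-D3(BJ)/def2-SVP, in 74 pairs, stands at ωB97M-V/def2-TZVP in 47, is turned round in none and is too close to call in 27; this pair is among those counted.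

For a further pair of this class, what the gap is at B3LYP-D3(BJ)/def2-SVP serves as the estimate at ωB97M-V/def2-TZVP, and eight of ten stay within 1.4 kcal/mol of that; a single barrier is another matter: its median move, 2.4 kcal/mol, is at least twice the gap's, 0.7 kcal/mol; what is counted is what the change of level does to a pair's gap, not the error of either level.

The gap of this pair moves by 0.1 kcal/mol, which lies within the 1.4 kcal/mol that covers eight cases of ten; and the order stands: the lower barrier is the trifluoromethyl member's at B3LYP-D3(BJ)/def2-SVP and at ωB97M-V/def2-TZVP.

How often such an estimate holds was counted on some computed cases of the class; for further cases it may hold less often.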